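How far apart do two kinds of calculation place the barrier of this step, does the step go with its class, and what is to be allowed for on a next step of the class? As drawn in `C/[CH:5]=[NH+:9]\[C-:8](C)O`, C5 bears a methyl group and one hydrogen and is double-bonded to N9, which carries the positive charge and one hydrogen; C8, single-bonded to N9, carries the negative charge, a methyl group and a hydroxyl group. The partner is ethane, `C[CH3:2]`, in which C2 bears a methyl group and three hydrogens, H2 among them. The step as drawn is `C/[CH:5]=[NH+:9]\[C-:8](C)O.C[CH3:2]>>C[CH:5]([NH:9][CH:8](C)O)[CH2:2]C`. This step is classed by the bonds that change in it: a carbon-carbon bond forms, a carbon-hydrogen bond forms, a carbon-hydrogen bond breaks and a carbon-nitrogen double bond becomes a single bond; the other members are steps that start from two molecules, taken from a public data set and computed anew, that share this pattern. Of a structure only the changing bonds, and which of them have an atom in common, decide on membership; 9 non-hydrogen atoms is the largest member's size. H2 leaves C2 and passes to C8: the C2-H2 bond breaks and the C8-H2 bond forms. In the same step C2 attaches to C5 through the new C5-C2 bond, and C5-N9 drops to a single bond. At the saddle point C5, N9, C8, H2 and C2 form a ring of five atoms. In the product `C[CH2:2][CH:5](C)[NH:9][CH:8](C)O` both formal charges are gone: C5 now bears an ethyl group attached through C2, C8 now bears the former H2, and N9 carries no charge. Counted from the separated molecules: electronic energies, gas phase, geometries from B3LYP-D3(BJ)/def2-SVP throughout. From B3LYP-D3(BJ)/def2-SVP to ωB97M-V/def2-TZVP this step's barrier goes from 29.7 kcal/mol to 31.1 kcal/mol: by +1.4 kcal/mol. Over 54 steps of the class, computed alike, that change has a median of +3.3 kcal/mol; its middle eight tenths run from +0.2 kcal/mol to +5.4 kcal/mol: this step lies inside that span. The barrier at B3LYP-D3(BJ)/def2-SVP with the class's median added came within 3.1 kcal/mol of the barrier at ωB97M-V/def2-TZVP in eight of ten or more of these steps: allow for as much on a next step of the class. On this step itself the barrier at B3LYP-D3(BJ)/def2-SVP lies 1.4 kcal/mol from the one at ωB97M-V/def2-TZVP; the median added brings it to 33.0 kcal/mol, 1.9 kcal/mol away: within the allowance; for this one step adding the median widens the miss. This step belongs to the 54 steps counted.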